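`[CH:3]#[N+:6][S-:9].CO[C:8]#[CH:1]>>CO[c:8]1[s:9][n:6][cH:3][cH:1]1`

`[CH:3]#[N+:6][S-:9].C[C:8]#[CH:1]>>C[c:8]1[s:9][n:6][cH:3][cH:1]1`

One class holds both reactions shown: taken from left to right as drawn, either one is a 1,3-dipolar cycloaddition of a nitrile sulfide to an alkyne.

The methoxy member has a methoxy group on C8; the methyl member has a methyl group there, and that is the single change between them. On the left-hand side of each stand two molecules: the nitrile sulfide, a chain of C3, N6 and S9 with a triple bond C3-N6, a positive charge on N6 and a negative charge on S9, and a terminal alkyne with its triple bond C1-C8. On the right-hand side stands one molecule, a five-membered ring of S9, N6, C3, C1 and C8 with no formal charges. Two new bonds appear in that ring: C3-C1 forms, and S9-C8 forms. The triple bonds C3-N6 and C1-C8 are gone; those atom pairs are ring bonds on the right. The changed group sits on C8 on each side, directly on an atom whose bonds change: an alkyne carbon on the left, and on the right the ring carbon bonded to S9.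

Lower means more negative or less positive, and a lower member is named only where the two differ by more than 1.0 kcal/mol; only the level changes; the reaction energies stay electronic and in the gas phase; at neither level is a structure relaxed again: reactants and products stand as optimised at B3LYP-D3(BJ)/def2-SVP; either member's reaction energy is a difference between the separate, relaxed molecules of the two sides: right-hand side less left-hand side.

The methoxy member has a reaction energy of -90.7 kcal/mol at B3LYP-D3(BJ)/def2-SVP, the methyl member one of -83.6 kcal/mol: a difference of 7.1 kcal/mol, and the methoxy member lies lower.

Taken at ωB97M-V/def2-TZVP, the reaction energy is -96.2 kcal/mol in the methoxy member's case and -88.4 kcal/mol in the methyl member's; the methoxy member's reaction energy is the lower of the two, by 7.8 kcal/mol.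

The difference, the methyl member's reaction energy less the methoxy member's, is itself a reaction energy: that of a formal exchange, the methyl member's reaction run forwards and the methoxy member's run backwards.

Putting ωB97M-V/def2-TZVP in place of B3LYP-D3(BJ)/def2-SVP shifts the methoxy member's reaction energy by -5.5 kcal/mol and the methyl member's by -4.8 kcal/mol: the difference goes from +7.1 kcal/mol to +7.8 kcal/mol, a change of 0.7 kcal/mol.

In this class, where 363 pairs of 281 reactions are counted, signs aside, the median is 6.6 kcal/mol for a reaction energy's shift and 0.5 kcal/mol for a difference's change, and 1.1 kcal/mol bounds the change in eight pairs out of ten; for the 186 pairs that can be ranked at B3LYP-D3(BJ)/def2-SVP, the ranking at ωB97M-V/def2-TZVP is the same in 164, reversed in 6 and too close to call in 16; this pair is part of that count.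

Looking ahead to the next pair of this class, the difference at ωB97M-V/def2-TZVP can be put equal to the one at B3LYP-D3(BJ)/def2-SVP, a rule that is off by 1.1 kcal/mol or less eight times out of ten; the ranking is kept in 164 of 186 ranked pairs; single reaction energies are shifted at least twice as much, 6.6 kcal/mol against 0.5 kcal/mol in the median; the counts compare one setting with the other and give no verdict on either level.

Carried over unchanged, this pair's difference would be off by 0.7 kcal/mol, within the 1.1 kcal/mol allowed; at B3LYP-D3(BJ)/def2-SVP as at ωB97M-V/def2-TZVP, the lower reaction energy belongs to the methoxy member.

How often such an estimate holds was counted on some computed cases of the class; for further cases it may hold less often.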